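Which bonds have to be made and which broken, and between which named atoms, when you read this reaction from left to right: `Brc1ccc([CH2:7][OH:9])cc1.CC(C)[CH:2]=[O:5]>>Brc1ccc([CH:7]=[O:9])cc1.CC(C)[CH2:2][OH:5]`? The step drawn here, read from left to right, is an uncatalysed transfer of two hydrogens from an alcohol to a carbonyl group.

Start with the alcohol, `[OH:9][CH2:7]c1ccc(Br)cc1`, which is para-bromobenzyl alcohol. Its benzene ring carries a bromine atom and, para to that bromine, the carbon C7. C7 also bears the oxygen O9, the hydrogen H7 and a second hydrogen with no label, and O9 bears the hydrogen H9. Now take the partner, `CC(C)[CH:2]=[O:5]`, the aldehyde isobutyraldehyde. Its carbon C2 is doubly bonded to the oxygen O5 and also bears one hydrogen and an isopropyl group.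

What do you have to make? Two bonds form: H7-C2, which gives C2 a second hydrogen, and H9-O5, which gives O5 a hydrogen of its own. What do you have to break? Two bonds break: H7-C7 and O9-H9. Two further bonds change their order, and you count them in neither list. C7-O9 rises to a double bond. C2-O5 drops to a single bond. Which hydrogen goes where? H7 passes from carbon to carbon, C7 to C2, and H9 passes from oxygen to oxygen, O9 to O5.

What is new on the right? You now have `[O:9]=[CH:7]c1ccc(Br)cc1`, para-bromobenzaldehyde, with its new aldehyde group at C7, and `CC(C)[CH2:2][OH:5]`, isobutanol, with a new hydroxyl group at C2.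

Both barriers are electronic energies in the gas phase, counted from the separated molecules, on geometries from B3LYP-D3(BJ)/def2-SVP. 16.3 kcal/mol at B3LYP-D3(BJ)/def2-SVP, 20.6 kcal/mol at B3LYP-D3(BJ)/def2-TZVP: this step's barrier moves by +4.3 kcal/mol between the two. Of its class 51 steps are computed alike: for them that move has a median of +5.4 kcal/mol, and eight of ten lie between +4.7 kcal/mol and +6.1 kcal/mol: this step lies under the lower end of that span. A next step of this class computed alike: its barrier at B3LYP-D3(BJ)/def2-SVP plus the class's median, give or take 0.7 kcal/mol, is what to expect at B3LYP-D3(BJ)/def2-TZVP: it held in eight of ten or more of these steps. For this step the sum did not come within the allowance: 21.7 kcal/mol, 1.1 kcal/mol from its barrier at B3LYP-D3(BJ)/def2-TZVP; without the median added the miss is 4.3 kcal/mol; this step is one of the 51 steps counted.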